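Two new bonds have to be made in `[CH:9]#[N+:1][S-:8].CC(C)OC(=O)[CH:3]=[CH2:7]>>CC(C)OC(=O)[C@H:3]1[CH:9]=[N:1][S:8][CH2:7]1`: C9-C3 and S8-C7. In one partner, `[CH:9]#[N+:1][S-:8]`, C9 carries one hydrogen and is joined to N1 by a triple bond. N1 bears the positive formal charge, and S8, bonded to N1, bears the negative one. In the other partner, `[CH2:7]=[CH:3]C(=O)OC(C)C`, C3 and C7 share a double bond. C3 carries the ester group, with an isopropyl group on its single-bonded oxygen, and C7 is the methylene end. Neither partner contains a ring as drawn.

Now follow the atoms across the arrow. C3-C7 drops to a single bond. C9-N1 is drawn triple in the one partner and double in `CC(C)OC(=O)[C@H:3]1[CH:9]=[N:1][S:8][CH2:7]1`. C9 keeps its hydrogen and has C3 and N1 as neighbours. S8 stays bonded to N1 and takes C7 as its second neighbour, and the formal charges on N1 and S8 are gone from the drawing. C3 is a stereocentre as drawn, with a hydrogen, the ester group, C9 and C7 around it. The product is drawn with a ring of five atoms. That ring runs through C3, C9, N1, S8 and C7, and the ester group stays outside it on C3.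

As drawn, from left to right, this step is a 1,3-dipolar cycloaddition of a nitrile sulfide to an alkene.

Two conventions come in here, before any number. Energies are given in electronic energy at B3LYP-D3(BJ)/def2-SVP in the gas phase, unless something else is named, and a barrier is counted from the complex of the two partners. The charges are IAO charges and the bond orders are of Wiberg's kind, in the IAO basis.

How high is the barrier for forming C9-C3 and S8-C7? The calculation gives a barrier of 8.7 kcal/mol in electronic energy above the complex of the two partners at B3LYP-D3(BJ)/def2-SVP in the gas phase. Beside it stands a barrier of 10.6 kcal/mol in electronic energy above the complex of the two partners at ωB97M-V/def2-TZVP//B3LYP-D3(BJ)/def2-SVP in the gas phase.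

Where on the path does the transition state lie? The transition state lies at 38% of the stretch of the path in which the bonds change. Judged by how far the bond changes have come, the transition state is early. The atoms to look at there are the pair C9 and C3 and the pair S8 and C7. At 38% of the stretch of the path in which the bonds change the electronic energy at B3LYP-D3(BJ)/def2-SVP in the gas phase is 8.7 kcal/mol above the complex of the two partners, with C9-C3 at 2.28 Å (bond order 0.25), S8-C7 at 2.69 Å (0.30). The path has a single stage.

How do C9-C3 and S8-C7 stand once the path is well past the transition state? At 98% of the stretch of the path in which the bonds change the electronic energy at B3LYP-D3(BJ)/def2-SVP in the gas phase is 26.5 kcal/mol below the complex of the two partners, with C9-C3 at 1.55 Å (bond order 0.94), S8-C7 at 2.13 Å (0.88).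

At 98% of that stretch the path is not yet at its end: the energy there lies 9.4 kcal/mol above the minimum at the product end of the path. The calculation puts the whole step at a reaction energy of -35.9 kcal/mol in electronic energy between the minima at the two ends of the path at B3LYP-D3(BJ)/def2-SVP in the gas phase. For steps of this kind the more reliable ωB97M-V/def2-TZVP puts the reaction energy about 10 kcal/mol lower than B3LYP-D3(BJ)/def2-SVP does, which would make it about -46 kcal/mol for this step.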